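Which bonds change in the step `COC(=O)[N-:6][N+:8](C)=[CH2:4].[CH2:3]=[CH2:5]>>COC(=O)[N:6]1[N:8](C)[CH2:4][CH2:3][CH2:5]1`, and what barrier does the calculation give for it?

In the azomethine imine `[CH2:4]=[N+:8](C)[N-:6]C(=O)OC`, the ester group, a methoxycarbonyl, sits on N6, which bears the formal negative charge. The neighbouring N8 carries a methyl group and the formal positive charge, and it is double-bonded to the methylene end C4. The partner, ethene `[CH2:3]=[CH2:5]`, has C3 and C5 joined by a double bond, and each of these carbons bears two hydrogens. The step drawn here, read from left to right, is a 1,3-dipolar cycloaddition of an azomethine imine to an alkene.

The reacting chain of the azomethine imine runs N6, N8, C4, with N6 at one end and C4 at the other. Two bonds form between the molecules. C4-C3 is a new bond, joining the methylene end of the chain to one carbon of ethene. N6-C5 is the other new bond, joining the nitrogen that bears the ester group to the second carbon of ethene. Both ends of the chain are thus tied to the alkene in the same step. C4-N8 drops to a single bond, and C3-C5 drops to a single bond.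

The product `COC(=O)[N:6]1[CH2:5][CH2:3][CH2:4][N:8]1C` holds a new five-membered ring made of N6, N8, C4, C3 and C5. Its two nitrogens have lost their formal charges: N6 keeps the ester group, N8 keeps the methyl group, and the three ring carbons are methylene groups.

Geometries from B3LYP-D3(BJ)/def2-SVP; on them electronic energies in the gas phase, barriers from the complex of the two partners. The two molecules first bind to a complex that lies 5.6 kcal/mol below them at B3LYP-D3(BJ)/def2-SVP; from the separated molecules the saddle point stands at 0.5 kcal/mol: the barriers here count from the complex, where the climb starts. One caution: in a basis of this size each partner borrows the other's basis functions once the two are close, which lowers the complex and the transition state by a few kcal/mol against the separated molecules (basis-set superposition). +3.4 kcal/mol: by so much this step's barrier moves from B3LYP-D3(BJ)/def2-SVP, 6.1 kcal/mol, to ωB97M-V/def2-TZVP, 9.5 kcal/mol. The class's own record, 133 steps computed alike: a median move of +3.7 kcal/mol, eight of ten from +2.5 kcal/mol to +4.4 kcal/mol: this step lies inside that span. What to allow for on a next step of this class computed alike: 1.2 kcal/mol around the barrier at B3LYP-D3(BJ)/def2-SVP with the class's median added, as in eight of ten or more of these steps. This step's own sum, 9.8 kcal/mol, misses its barrier at ωB97M-V/def2-TZVP by 0.3 kcal/mol: within the allowance; taken as it is, the barrier at B3LYP-D3(BJ)/def2-SVP misses that at ωB97M-V/def2-TZVP by 3.4 kcal/mol; this step is one of the 133 steps counted.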